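Start with what hangs on the reacting carbons. The diene `[CH2:3]=[CH:9]/[CH:1]=[CH:8]/Cl` carries a chlorine on C8, one end of its four-carbon chain, while the other end, C3, is a plain methylene. The alkene partner `[CH2:4]=[C:2](C)C(C)=O` has an acetyl group and a methyl group on C2, and C4 is an unsubstituted methylene. In the product `CC(=O)[C@:2]1(C)[CH2:4][CH2:3][CH:9]=[CH:1][C@H:8]1Cl` the new bonds are C3-C4 and C8-C2. The chlorine-bearing carbon and the carbon with acetyl and methyl end up as neighbours in a six-membered ring. The saddle point has a ring of six reacting atoms, in the exo shape with the enone s-cis.

From the structures alone, the forecaster reasoned that the ketone would draw electron density out of the alkene and that this would ease the addition compared with a plain alkene. The forecaster thought that joining two substituted carbons, one of them becoming quaternary, should push the barrier somewhat above that of an unencumbered case. For the reaction energy it reasoned that trading two pi bonds for two sigma bonds should release a good deal of energy, and that the packed quaternary centre would take some of it back.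

Before any number, the convention: barriers are counted from the separated molecules; unless something else is named they are given in electronic energy, in the gas phase, at ωB97M-V/def2-TZVP//B3LYP-D3(BJ)/def2-SVP. For this saddle point the calculation finds a barrier in electronic energy above the separated molecules at ωB97M-V/def2-TZVP//B3LYP-D3(BJ)/def2-SVP in the gas phase that comes to 17.4 kcal/mol. The blind forecast of 21.0 kcal/mol for the barrier in electronic energy above the separated molecules at ωB97M-V/def2-TZVP//B3LYP-D3(BJ)/def2-SVP in the gas phase lies 3.6 kcal/mol over the calculated value. The other side of the step has a reaction energy of -44.6 kcal/mol in electronic energy between the separate, relaxed molecules of the two sides at ωB97M-V/def2-TZVP//B3LYP-D3(BJ)/def2-SVP in the gas phase. On that energy, the blind forecast of -34.0 kcal/mol for the reaction energy in electronic energy between the separate, relaxed molecules of the two sides at ωB97M-V/def2-TZVP//B3LYP-D3(BJ)/def2-SVP in the gas phase lies 10.6 kcal/mol over the calculated value.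

That same saddle point can be quoted in other kinds of energy. With the vibrational ground level counted in, one obtains a barrier in electronic energy with zero-point energy above the separated molecules at ωB97M-V/def2-TZVP//B3LYP-D3(BJ)/def2-SVP in the gas phase that comes to 19.4 kcal/mol. Next comes a barrier in enthalpy above the separated molecules at ωB97M-V/def2-TZVP//B3LYP-D3(BJ)/def2-SVP in the gas phase that comes to 18.5 kcal/mol. The free energy of activation is the free-energy difference between the transition state and the starting molecules, the quantity that enters a rate expression. In its plain harmonic form the result is a barrier in free energy (harmonic, 1 atm) above the separated molecules at ωB97M-V/def2-TZVP//B3LYP-D3(BJ)/def2-SVP in the gas phase that comes to 33.1 kcal/mol. Treating the soft vibrations differently yields a barrier in free energy (low modes after Grimme, 1 atm) above the separated molecules at ωB97M-V/def2-TZVP//B3LYP-D3(BJ)/def2-SVP in the gas phase that comes to 33.4 kcal/mol. Changing the standard state as well leaves a barrier in free energy (low modes after Grimme, 1 M) above the separated molecules at ωB97M-V/def2-TZVP//B3LYP-D3(BJ)/def2-SVP in the gas phase that comes to 31.5 kcal/mol.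

Then there is the choice of method, with the geometries left untouched: on the geometries optimised at B3LYP-D3(BJ)/def2-SVP, the saddle point's and those of the minima on both sides, the barrier in electronic energy above the separated molecules in the gas phase comes to 8.7 kcal/mol at B3LYP-D3(BJ)/def2-SVP, 9.6 kcal/mol at B3LYP-D3(BJ)/6-31G(d), 12.9 kcal/mol at M06-2X/6-31G(d), 15.9 kcal/mol at ωB97X-D/6-311+G(d,p) and 17.4 kcal/mol at ωB97M-V/def2-TZVP.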